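The ring of atoms in which the bonds change has six members at the saddle point, and the drawn reaction names them: `Cl[c:2]1o[cH:5][cH:4][cH:1]1.CC(=O)OC[CH:3]=[O:8]>>CC(=O)OC[C@@H:3]1[C@H:5]2O[C@:2](Cl)([CH:1]=[CH:4]2)[O:8]1`. As drawn, from left to right, this step is a hetero-Diels-Alder reaction of a diene with a heterodienophile.

The atoms of that ring are C2, C1, C4, C5, C3 and O8. The chlorine stands on C2, beside the oxygen of the five-membered ring, and the acetoxymethyl group stands on the aldehyde carbon C3. Two bonds form: C5-C3 and C2-O8. Across the drawn product, C4-C1 rises to a double bond. C5-C4 and C1-C2 drop to single bonds, and C3-O8 drops to a single bond. The saddle point has an endo shape, with the acetoxymethyl group as the reference group.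

Where do the structures of this step come from? The saddle point and the minima on both sides were optimised at B3LYP-D3(BJ)/def2-SVP. Every other level here is a single point on those structures. What does another level do to the barrier? And what does it do to the reaction energy?

For all that comes now, here the level is B3LYP-D3(BJ)/def2-SVP in the gas phase, energies are told in electronic energy and a barrier is measured from the separated molecules, save where something else is named.

The first single point is at ωB97X-D/def2-SVP. With B3LYP-D3(BJ)/def2-SVP as the reference, ωB97X-D/def2-SVP//B3LYP-D3(BJ)/def2-SVP gives a barrier, counted from the separated molecules, that is 2.0 kcal/mol higher, in electronic energy in the gas phase. The second single point is at ωB97X-D/6-311+G(d,p). With B3LYP-D3(BJ)/def2-SVP as the reference, ωB97X-D/6-311+G(d,p)//B3LYP-D3(BJ)/def2-SVP gives a barrier, counted from the separated molecules, that is 3.0 kcal/mol higher, in electronic energy in the gas phase.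

How high, then, is the barrier at each level? The optimised structures themselves yield a barrier that comes to 18.6 kcal/mol above the separated molecules, in electronic energy at B3LYP-D3(BJ)/def2-SVP in the gas phase. The first single point returns a barrier that comes to 20.6 kcal/mol above the separated molecules, in electronic energy at ωB97X-D/def2-SVP//B3LYP-D3(BJ)/def2-SVP in the gas phase. The second single point returns a barrier that comes to 21.6 kcal/mol above the separated molecules, in electronic energy at ωB97X-D/6-311+G(d,p)//B3LYP-D3(BJ)/def2-SVP in the gas phase.

What separates the two sides of the step, the reactants and the product? The calculation assigns the optimised structures a reaction energy that comes to 0.8 kcal/mol between the separate, relaxed molecules of the two sides, in electronic energy at B3LYP-D3(BJ)/def2-SVP in the gas phase. The first single point brings a reaction energy that comes to -3.1 kcal/mol between the separate, relaxed molecules of the two sides, in electronic energy at ωB97X-D/def2-SVP//B3LYP-D3(BJ)/def2-SVP in the gas phase. For the second single point, the step has a reaction energy that comes to -1.0 kcal/mol between the separate, relaxed molecules of the two sides, in electronic energy at ωB97X-D/6-311+G(d,p)//B3LYP-D3(BJ)/def2-SVP in the gas phase.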